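Read the groups off the drawing first: `Br[C:1]#[N+:9][O-:6].CO[C:5](C)=[CH2:3]>>CO[C@@:5]1(C)[C:1](Br)=[N:9][O:6][CH2:3]1`. In the left partner, C1 carries a bromine and is triple-bonded to N9, and N9 holds O6; N9 bears the plus charge and O6 the minus. In the right partner, C5 carries a methoxy group and a methyl group, while C3, the other carbon of the double bond, is a plain methylene end.

Two bonds must form, C1-C5 and O6-C3. C5-C3 drops to a single bond, and C1-N9 is drawn triple on the left and double on the right. The product as drawn is a ring of five atoms, C5, C1, N9, O6 and C3, with the bromine still on C1 and both the methoxy and the methyl group still on C5.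

As drawn, from left to right, this step is a 1,3-dipolar cycloaddition of a nitrile oxide to an alkene.

At the saddle point, the reacting atoms form a ring of five atoms. That saddle point and the minima on both sides were optimised at B3LYP-D3(BJ)/def2-SVP, and every other level here is a single point on those geometries. As a synthetic chemist I have plain questions. How high is the barrier? What does each level give for this one saddle point? How far does each number stand from the one at the geometry's own level?

Unless something else is named, an energy here is an electronic energy at B3LYP-D3(BJ)/def2-SVP in the gas phase and a barrier is counted from the separated molecules.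

The calculation starts from a barrier that comes to 10.5 kcal/mol above the separated molecules, in electronic energy at B3LYP-D3(BJ)/def2-SVP in the gas phase. The first single point yields a barrier that comes to 14.7 kcal/mol above the separated molecules, in electronic energy at B3LYP/6-31G(d)//B3LYP-D3(BJ)/def2-SVP in the gas phase. The second one yields a barrier that comes to 12.4 kcal/mol above the separated molecules, in electronic energy at B3LYP-D3(BJ)/def2-TZVP//B3LYP-D3(BJ)/def2-SVP in the gas phase. Next on the list stands a barrier that comes to 14.1 kcal/mol above the separated molecules, in electronic energy at M06-2X/6-31G(d)//B3LYP-D3(BJ)/def2-SVP in the gas phase. The fourth single point has a barrier that comes to 15.9 kcal/mol above the separated molecules, in electronic energy at ωB97X-D/def2-SVP//B3LYP-D3(BJ)/def2-SVP in the gas phase. The fifth has a barrier that comes to 18.3 kcal/mol above the separated molecules, in electronic energy at ωB97X-D/def2-TZVP//B3LYP-D3(BJ)/def2-SVP in the gas phase.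

Now the product end of the step: what separates the two sides in energy? The geometry's own level has a -44.2 kcal/mol reaction energy between the separate, relaxed molecules of the two sides, in electronic energy at B3LYP-D3(BJ)/def2-SVP in the gas phase. The first single point yields a -42.8 kcal/mol reaction energy between the separate, relaxed molecules of the two sides, in electronic energy at B3LYP/6-31G(d)//B3LYP-D3(BJ)/def2-SVP in the gas phase. The second one yields a -41.0 kcal/mol reaction energy between the separate, relaxed molecules of the two sides, in electronic energy at B3LYP-D3(BJ)/def2-TZVP//B3LYP-D3(BJ)/def2-SVP in the gas phase. Next on the list stands a -56.6 kcal/mol reaction energy between the separate, relaxed molecules of the two sides, in electronic energy at M06-2X/6-31G(d)//B3LYP-D3(BJ)/def2-SVP in the gas phase. The fourth single point has a -49.4 kcal/mol reaction energy between the separate, relaxed molecules of the two sides, in electronic energy at ωB97X-D/def2-SVP//B3LYP-D3(BJ)/def2-SVP in the gas phase. The fifth has a -45.8 kcal/mol reaction energy between the separate, relaxed molecules of the two sides, in electronic energy at ωB97X-D/def2-TZVP//B3LYP-D3(BJ)/def2-SVP in the gas phase.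

Back to the barrier, then, and to the gap between each level and the geometry's own, in the same order. Set against B3LYP-D3(BJ)/def2-SVP, B3LYP/6-31G(d)//B3LYP-D3(BJ)/def2-SVP raises the barrier, counted from the separated molecules, by 4.2 kcal/mol; both barriers are in electronic energy in the gas phase. Taking the second single point, set against B3LYP-D3(BJ)/def2-SVP, B3LYP-D3(BJ)/def2-TZVP//B3LYP-D3(BJ)/def2-SVP raises the barrier, counted from the separated molecules, by 1.9 kcal/mol; both barriers are in electronic energy in the gas phase. With the third, set against B3LYP-D3(BJ)/def2-SVP, M06-2X/6-31G(d)//B3LYP-D3(BJ)/def2-SVP raises the barrier, counted from the separated molecules, by 3.6 kcal/mol; both barriers are in electronic energy in the gas phase. With the fourth, set against B3LYP-D3(BJ)/def2-SVP, ωB97X-D/def2-SVP//B3LYP-D3(BJ)/def2-SVP raises the barrier, counted from the separated molecules, by 5.4 kcal/mol; both barriers are in electronic energy in the gas phase. And with the fifth, set against B3LYP-D3(BJ)/def2-SVP, ωB97X-D/def2-TZVP//B3LYP-D3(BJ)/def2-SVP raises the barrier, counted from the separated molecules, by 7.8 kcal/mol; both barriers are in electronic energy in the gas phase.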